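Bonds to make and break, read off `CC(C)C[C:5](=[CH2:7])[CH-:1][N+:3]#[C:6]C>>CC(C)C[C:5]1=[CH:1][N:3]=[C:6](C)[CH2:7]1`: C6-C7 is the one bond to make, and the list of bonds to break is empty. The step drawn here, read from left to right, is a 1,5-electrocyclisation of a C-vinyl nitrile ylide.

Start with the reactant, `[CH2:7]=[C:5]([CH-:1][N+:3]#[C:6]C)CC(C)C`, an open-chain molecule with two opposite formal charges on neighbouring atoms. C1 carries the minus charge and one hydrogen. N3 carries the plus charge, is bound to C1, and is joined to C6 by a triple bond. C6 carries a methyl group. The remaining neighbour of C1 is C5, which carries an isobutyl group and is joined by a double bond to C7. C7 is a methylene end with two hydrogens. Reading along the backbone gives the sequence C7, C5, C1, N3, C6, five atoms in a row, with C7 and C6 as its two ends.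

Joining those two ends is the whole of the drawn change. C6-C7 forms as a new single bond. C5-C7 drops to a single bond. C1-C5 rises to a double bond. C6-N3, a triple bond in the reactant, is a double bond in the product.

The product, `C[C:6]1=[N:3][CH:1]=[C:5](CC(C)C)[CH2:7]1`, is neutral and holds a new ring of five atoms: C5, C1, N3, C6 and C7. C7 now links C5 and C6 as a ring methylene. C6 bears the methyl group, C5 the isobutyl group and C1 its one hydrogen, while N3 bears ring bonds alone.

Counted from the reactant at its lowest located minimum; in this class one molecule passes through the saddle point; all at B3LYP-D3(BJ)/def2-SVP, geometries and harmonic frequencies too, as an ideal gas at 298.15 K and 1 atm. The Gibbs free energy of activation is the electronic barrier plus the changes in zero-point energy and thermal enthalpy, plus the entropy term, which is minus the temperature times the change in entropy. In electronic energy 13.3 kcal/mol, in free energy 13.2 kcal/mol: this reaction's correction comes to -0.1 kcal/mol. 66 reactions of the class are counted: their median correction is +0.7 kcal/mol, and four of five run from -0.2 kcal/mol to +1.0 kcal/mol; here it lies inside that range. A margin of 0.9 kcal/mol around the electronic barrier plus 0.7 kcal/mol took in at least four in five of these reactions: keep it for a further reaction. This reaction's own sum, 14.0 kcal/mol, misses the computed 13.2 kcal/mol by 0.8 kcal/mol: inside the margin.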